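`O=S([N:5]1[CH2:2][CH2:4][CH:3]([CH2:7][CH2:6]1)[C:1](N1CCN(CCC1)C(=O)Nc1cc(on1)C(C)(C)C)=O)(=O)C`

The moving part is the ring C4-C2-N5-C6-C7-C3, a piperidine whose nitrogen N5 carries a methylsulfonyl group and whose carbon C3, opposite N5, carries the carbonyl carbon C1. The whole molecule is this: `O=S([N:5]1[CH2:2][CH2:4][CH:3]([CH2:7][CH2:6]1)[C:1](N1CCN(CCC1)C(=O)Nc1cc(on1)C(C)(C)C)=O)(=O)C` The carbonyl carbon C1 is bonded to a nitrogen of a diazepane ring, and the other nitrogen of that ring leads through a urea to an isoxazole bearing a tertiary butyl group. What happens here is a piperidine ring moving out of its chair. The chair is the one in which C1 on C3 is equatorial. Coordinates and energies were taken from OrbMol v2, a neural network potential.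

The forecaster reasoned from the drawing alone. Leaving the chair was taken to require a geometry in which a stretch of adjacent ring atoms came close to coplanar, eclipsing the torsions along it at a cost familiar from plain carbocycles. The sulfonyl group was judged to leave N5 weakly pyramidal, with its lone pair drawn toward sulfur and no hydrogens of its own to eclipse, and the torsions about C2-N5 and N5-C6 therefore seemed softer than those between carbons, which placed the near-planar section of the easiest path around N5. The substituent on C3 was expected to move from equatorial to an isoclinal position, while the amide could rotate to avoid the hydrogens on C4 and C7 for a small penalty. The amide conjugation stayed intact in this picture, the diazepane ring simply followed along, and the urea and isoxazole were given no part unless a new contact formed in the gas phase. Weighing the softer nitrogen against the slight substituent penalty, the forecaster settled on a barrier a little below the carbocyclic value.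

From the chair the ring passes to a twist-boat. The potential imitates ωB97M-V/def2-TZVPD. Along the path, the total pucker of the ring moves from 0.58 Å through 0.61 Å at the top to 0.76 Å. In the chair the angle sum at N5 is about 350°, at the top 355°, in the twist-boat about 355°. The zero is the starting minimum, with gas-phase electronic energy. The ring crosses a 5.2 kcal/mol barrier on the way from the chair to the twist-boat. The path was followed from one initial conformer. The step ends 1.0 kcal/mol above its start. The same profile gives 4.2 kcal/mol for the reverse step. The guess for the barrier, 9.6 kcal/mol, proved 4.4 kcal/mol too high. This is the first leg of a ring inversion; the way on to the other chair was not computed.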